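In `C=[C:2]1C[CH:8]=[C:3](O)[O:5]1>>C=[C:2]1C[CH:8]1[C:3](O)=[O:5]`, a hydroxyl group sits on C3 and an exocyclic methylene group on C2, and the ring oxygen O5 links these two carbons. The bonds that change in this step: a carbon-carbon bond forms, a carbon-oxygen bond breaks, a carbon-oxygen single bond becomes a double bond and a carbon-carbon double bond becomes a single bond; the members of its class, steps that start from one molecule, drawn from a public data set and recomputed here, share this pattern. In the steps of one class the same bonds change and the same ones share an atom; the members have at most 10 non-hydrogen atoms. The reactant `C=[C:2]1C[CH:8]=[C:3](O)[O:5]1` is a five-membered ring: besides O5, C2 and C3 it contains C8, which carries one hydrogen and is double-bonded to C3, and a methylene group that joins C8 to C2. C3 bears two oxygens, O5 and that of the hydroxyl group, while C2 bears O5 alone and no hydrogen. C2-C8 forms between the two ring atoms flanking the methylene group. C2-O5 breaks, and the five-membered ring opens at that bond. C3-O5 rises to a double bond, and C3-C8 drops to a single bond. At the saddle point, C2, C8, C3 and O5 form a ring of four atoms. New in the product `C=[C:2]1C[CH:8]1[C:3](=[O:5])O` is a three-membered ring of C2, C8 and the methylene group: C8 now bears a carboxylic acid group, with C3 as its carbon and O5 as its carbonyl oxygen, and C2 now bears no oxygen. The two barriers are taken from the minimum at the reactant end of the path; one level serves throughout, B3LYP-D3(BJ)/def2-SVP in the gas phase, for geometries and harmonic frequencies too; in this class one molecule passes through the saddle point. No vibration is ever at rest; what all of them keep at absolute zero is the zero-point energy, and its change enters the barrier. In electronic energy the barrier is 57.8 kcal/mol, with zero-point energy 55.0 kcal/mol: this step's correction comes to -2.8 kcal/mol. Four in five of 79 counted steps of the class show a correction from -3.1 kcal/mol to -1.4 kcal/mol, median -2.3 kcal/mol; this step's correction lies inside that range. A margin of 0.9 kcal/mol around the electronic barrier less 2.3 kcal/mol took in at least four in five of these steps: keep it for a further step. Checked on this step itself: 55.5 kcal/mol from the rule, 55.0 kcal/mol from the calculation, a distance of 0.5 kcal/mol, inside the margin.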